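`CC(C)([N+](=O)[O-])[C:3]#[CH:6].C[S:4][OH:1]>>CC(C)([N+](=O)[O-])[C:3](=[CH2:6])[S@@:4](C)=[O:1]`

`CCC(C)(C)[C:3]#[CH:6].C[S:4][OH:1]>>CCC(C)(C)[C:3](=[CH2:6])[S@:4](C)=[O:1]`

Each of the two reactions drawn here, read from left to right, is a syn addition of a sulfenic acid to an alkyne over five centres, giving the vinyl sulfoxide.

Common to the nitro member and the ethyl member are the sulfenic acid and the reacting end of the alkyne. In the acid, S4 carries a methyl group and is bonded to O1, and O1 is bonded to H1. The alkyne is terminal: C6 bears one hydrogen and is joined to C3 by a triple bond, and C3 is bonded to a carbon that has no hydrogen. In both reactions two bonds form and one breaks. O1-H1 breaks, C6-H1 forms at the terminal carbon, and C3-S4 forms at the inner alkyne carbon. C6-C3 is drawn triple in the alkyne and double in the product, and O1-S4 is drawn single in the acid and double in the product. The carbon next to C3 carries two methyl groups and the one group that is changed: a nitro group, bonded through its nitrogen, in the nitro member, and an ethyl group in the ethyl member. This group therefore stands on a neighbour of C3, and its own bond to that neighbour neither forms nor breaks. Each product has a terminal methylene at C6, while C3 holds S4, which keeps O1 and its methyl group.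

At 1.0 kcal/mol or less a gap counts as too close to call; the zero of both barriers is the separated molecules; no structure is optimised anew for either level: the geometries are those of B3LYP-D3(BJ)/def2-SVP; electronic energy and the gas phase apply to every barrier here. For the nitro member the barrier at B3LYP/def2-SVP is 10.7 kcal/mol, for the ethyl member it is 14.8 kcal/mol; the gap is 4.1 kcal/mol, and the lower barrier is the nitro member's. The nitro member's barrier stands at 2.2 kcal/mol and the ethyl member's at 6.5 kcal/mol at B3LYP-D3(BJ)/def2-SVP: the two lie 4.3 kcal/mol apart, and the nitro member has the lower barrier. The change from B3LYP/def2-SVP to B3LYP-D3(BJ)/def2-SVP moves the nitro member's barrier by -8.5 kcal/mol and the ethyl member's by -8.3 kcal/mol; with its sign, as the ethyl member's barrier less the nitro member's, the gap reads +4.1 kcal/mol and then +4.3 kcal/mol: a move of 0.2 kcal/mol. Across 212 counted pairs of 169 reactions in this class, by size, the median move is 6.9 kcal/mol for a barrier and 0.5 kcal/mol for a gap, and eight gaps of ten move by 1.2 kcal/mol or less; counted over the 98 pairs whose gap is called at B3LYP/def2-SVP: the same order at B3LYP-D3(BJ)/def2-SVP in 79, the other order in none, too close to call in 19; this pair is among those counted. Turning to a further pair of the class, carry the gap over from B3LYP/def2-SVP to B3LYP-D3(BJ)/def2-SVP unchanged and allow 1.2 kcal/mol, which covers eight cases of ten; a single barrier is another matter: its median move, 6.9 kcal/mol, is at least twice the gap's, 0.5 kcal/mol; the 1.2 kcal/mol comes from the spread of the gaps' moves and says nothing of the error of either level. The gap of this pair moves by 0.2 kcal/mol, which lies within the 1.2 kcal/mol that covers eight cases of ten; and the order stands: the lower barrier is the nitro member's at B3LYP/def2-SVP and at B3LYP-D3(BJ)/def2-SVP.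

How often such an estimate holds was counted on some computed cases of the class; for further cases it may hold less often.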